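The forecaster thought first of the furan. Here is the step as drawn: `[C@H]1(COC[C@@H]1NS(=O)([CH:3]=[CH2:6])=O)Nc1nc2c(cc(c(=O)n2C)-c2c(Cl)c(OC)cc(OC)c2Cl)cn1.[cH:5]1[cH:7]o[cH:8][cH:1]1>>n1cc2cc(-c3c(c(OC)cc(c3Cl)OC)Cl)c(=O)n(c2nc1N[C@@H]1COC[C@@H]1NS(=O)(=O)[C@H:3]1[CH2:6][C@H:7]2O[C@@H:8]1[CH:1]=[CH:5]2)C`. As drawn, the step is a Diels-Alder reaction. In the product, C6-C7 and C3-C8 are new bonds, the ring oxygen bridges C7 and C8, and C5-C1 is the double bond of the new ring, while C6-C3, C7-C5 and C1-C8 have become single bonds. The forecaster had the structures, the bonds that change, the method and what was asked, but no number.

The forecaster judged the furan a poor diene. It reasoned that the ring would have to give up its stabilisation. It also mistakenly thought the two ring ends were held somewhat far apart (the ring in fact holds them close together), and it concluded that both points should raise the barrier. The forecaster expected the sulfonyl group to act as a strong electron acceptor on the vinyl group. That should bring the barrier clearly below that of an unactivated alkene. The forecaster argued that the group worked mainly by induction and conjugated less well than a carbonyl group, so the gain should be moderate. The large ring system of the substrate was expected to add no direct electronic effect. The forecaster reasoned that it could contact the furan through dispersion, which should pull the apparent barrier down somewhat.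

For the two new bonds, the forecaster reasoned that polarisation of the vinyl group would make the terminal carbon C6 the electrophilic site. It also expected C6 to be open to attack, so C6-C7 should be the shorter bond at the saddle point. C3 would carry the sulfonyl group and develop stabilised carbanion-like character, so C3-C8 should be clearly longer. The forecaster thought the gap should be clear but not extreme, because the furan should be only a modest donor.

Now the energy. OrbMol v2 (a neural network potential) yielded both energies and geometries. The potential approximates ωB97M-V/def2-TZVPD. Geometries and energies both carry a correction from a small network trained on related steps at the potential's target DFT level. Counting starts at the separated molecules, with gas-phase electronic energy. How high is the climb? The computation gives an 18.9 kcal/mol barrier. The blind guess of 17.0 kcal/mol for the barrier lies 1.9 kcal/mol under the calculated value. For the whole step there is a reaction energy of -15.5 kcal/mol between the separate, relaxed molecules of the two sides. The barrier comes from one initial conformer.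

Next, the bonds. Wiberg bond orders and charges stem from GFN2-xTB. The vinyl unit of the substrate shows a bond order of 1.51 for C6-C3 at the transition state. The furan ring shows a bond order of 1.29 for C7-C5, a bond order of 1.55 for C5-C1 and a bond order of 1.32 for C1-C8. As a yardstick for the new bonds, the calculation shows C6-C7 measuring 1.55 Å at the path's end and C3-C8 at 1.56 Å at the end of the path.

The terminal carbon of the substrate comes next. The computed structure shows a bond order of 0.40 for C6-C7 at the saddle point and C6-C7 at 2.06 Å at the saddle. The forecast of 2.08 Å for C6-C7 is 0.02 Å longer than the calculated value. That leaves the carbon bearing the sulfonyl group. Here the computed structure has a bond order of 0.31 for C3-C8 and C3-C8 at 2.21 Å at the transition state. The forecast of 2.42 Å for C3-C8 is 0.21 Å longer than the calculated value. The sulfonyl group on the alkene lies away from the diene (exo), and the other approach is not told here.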